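Question: for the ring closure between `[CH2-:2]/[N+:7](C)=[CH:3]/C#N` and `C[C:6]#[C:4]C(F)(F)F`, how high is the barrier at each of several levels of theory when the structures are kept fixed?

Two bonds have to be made: C3-C6 forms and C2-C4 forms. In the labelled drawing, `C/[N+:7]([CH2-:2])=[CH:3]\C#N.C[C:6]#[C:4]C(F)(F)F>>C[N:7]1[CH2:2][C:4](C(F)(F)F)=[C:6](C)[C@H:3]1C#N`, C2 is the methylene end that bears the formal negative charge and C3 is the carbon that carries the cyano group; N7, with its formal positive charge and its methyl group, stands between them. In the alkyne, C4 carries the trifluoromethyl group and C6 a methyl group. Joining C3 to C6 and C2 to C4 closes a ring of five atoms in the product `C[C:6]1=[C:4](C(F)(F)F)[CH2:2][N:7](C)[C@@H:3]1C#N`, and the formal charges of the first partner are gone. Inside that ring C6-C4 drops to a double bond, C3-N7 drops to a single bond, and C2-N7 is drawn as a single bond.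

The saddle point and the minima on both sides of it were optimised at B3LYP-D3(BJ)/def2-SVP; every other level named below is a single point on those structures. What does each of these levels give for the climb? What does each give for the energy of the whole step? How does each barrier stand against that of the geometry's own level?

A convention comes before any energy: what follows is electronic energy at B3LYP-D3(BJ)/def2-SVP in the gas phase wherever nothing else is named, with each barrier counted from the complex of the two partners.

For the barriers, keeping the structures of the saddle point and of the minima on both sides as B3LYP-D3(BJ)/def2-SVP gave them, the barrier in electronic energy above the complex of the two partners in the gas phase is 5.7 kcal/mol at B3LYP-D3(BJ)/def2-SVP, 4.8 kcal/mol at M06-2X/6-311+G(d,p), 5.7 kcal/mol at M06-2X/def2-TZVP, 4.1 kcal/mol at PBE0-D3(BJ)/def2-TZVP and 7.1 kcal/mol at ωB97X-D/def2-TZVP.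

Now the reaction energies. The geometry's own level yields a reaction energy of -61.2 kcal/mol in electronic energy between the minima at the two ends of the path at B3LYP-D3(BJ)/def2-SVP in the gas phase. Next stands a reaction energy of -66.2 kcal/mol in electronic energy between the minima at the two ends of the path at M06-2X/6-311+G(d,p)//B3LYP-D3(BJ)/def2-SVP in the gas phase. Then comes a reaction energy of -64.4 kcal/mol in electronic energy between the minima at the two ends of the path at M06-2X/def2-TZVP//B3LYP-D3(BJ)/def2-SVP in the gas phase. After it the calculation has a reaction energy of -68.7 kcal/mol in electronic energy between the minima at the two ends of the path at PBE0-D3(BJ)/def2-TZVP//B3LYP-D3(BJ)/def2-SVP in the gas phase. The final entry is a reaction energy of -67.4 kcal/mol in electronic energy between the minima at the two ends of the path at ωB97X-D/def2-TZVP//B3LYP-D3(BJ)/def2-SVP in the gas phase.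

The shifts against the geometry's own level come in the same order. Going from B3LYP-D3(BJ)/def2-SVP to M06-2X/6-311+G(d,p)//B3LYP-D3(BJ)/def2-SVP, in electronic energy in the gas phase, moves the barrier, counted from the complex of the two partners, by 0.9 kcal/mol, which counts as about the same. Going from B3LYP-D3(BJ)/def2-SVP to M06-2X/def2-TZVP//B3LYP-D3(BJ)/def2-SVP, in electronic energy in the gas phase, moves the barrier, counted from the complex of the two partners, by 0.0 kcal/mol, which counts as about the same. Going from B3LYP-D3(BJ)/def2-SVP to PBE0-D3(BJ)/def2-TZVP//B3LYP-D3(BJ)/def2-SVP, in electronic energy in the gas phase, lowers the barrier, counted from the complex of the two partners, by 1.6 kcal/mol. Going from B3LYP-D3(BJ)/def2-SVP to ωB97X-D/def2-TZVP//B3LYP-D3(BJ)/def2-SVP, in electronic energy in the gas phase, raises the barrier, counted from the complex of the two partners, by 1.4 kcal/mol.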